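The question is how high the barrier of the step `Cl[C:7]([CH:4]=[CH2:6])=[CH2:5].COC(=O)[C:1](F)=[CH2:3]>>COC(=O)[C@:1]1(F)[CH2:5][C:7](Cl)=[CH:4][CH2:6][CH2:3]1` is, and what that figure becomes when the same saddle point is quoted in other ways.

Chlorine sits on C7 of `[CH2:6]=[CH:4][C:7](=[CH2:5])Cl`, the inner carbon joined to C4 and to the methylene end C5. Fluorine and the ester group both sit on C1 of `[CH2:3]=[C:1](F)C(=O)OC`, and its other alkene carbon, C3, is a methylene end. The bonds C6-C3 and C5-C1 form, closing the six-membered ring of `COC(=O)[C@@:1]1(F)[CH2:3][CH2:6][CH:4]=[C:7](Cl)[CH2:5]1`. C4-C7 rises to a double bond. C6-C4, C7-C5 and C3-C1 each drop to a single bond. The step drawn here, read from left to right, is a Diels-Alder reaction. The transition state of this path is the exo one, with the reacting atoms in a ring of six atoms.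

From the structures, the ester group and the fluorine should lower the empty orbital of the alkene. The forecaster reasoned that the chlorine would leave the diene only modestly nucleophilic. The forecaster expected a small penalty from joining C1 to C5. The barrier was thought to lie somewhat above that of an unsubstituted butadiene with a simple acrylate. The forecaster argued that turning two carbon-carbon pi bonds into two sigma bonds would be strongly exothermic. It thought that the new carbon bearing fluorine and the ester group would trim that gain slightly.

Now the calculation takes over. Energies are given in electronic energy at ωB97M-V/def2-TZVP//B3LYP-D3(BJ)/def2-SVP in the gas phase, unless something else is named, and a barrier is counted from the separated molecules. The calculation gives a barrier in electronic energy above the separated molecules at ωB97M-V/def2-TZVP//B3LYP-D3(BJ)/def2-SVP in the gas phase that comes to 19.4 kcal/mol. On the barrier, the blind forecast of 21.0 kcal/mol for the barrier in electronic energy above the separated molecules at ωB97M-V/def2-TZVP//B3LYP-D3(BJ)/def2-SVP in the gas phase was 1.6 kcal/mol too high, which counts as a hit.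

The bare electronic energy is the start of a ladder of kinds of energy. Next comes a barrier in electronic energy with zero-point energy above the separated molecules at ωB97M-V/def2-TZVP//B3LYP-D3(BJ)/def2-SVP in the gas phase that comes to 20.8 kcal/mol. The enthalpy of activation is the heat taken up at constant pressure in going from the separated molecules to the saddle point, with vibrational and thermal energy included. Here the step shows a barrier in enthalpy above the separated molecules at ωB97M-V/def2-TZVP//B3LYP-D3(BJ)/def2-SVP in the gas phase that comes to 20.2 kcal/mol. The next rung is a barrier in free energy (harmonic, 1 atm) above the separated molecules at ωB97M-V/def2-TZVP//B3LYP-D3(BJ)/def2-SVP in the gas phase that comes to 33.9 kcal/mol. The treatment of the low modes brings a barrier in free energy (low modes after Grimme, 1 atm) above the separated molecules at ωB97M-V/def2-TZVP//B3LYP-D3(BJ)/def2-SVP in the gas phase that comes to 34.6 kcal/mol. The standard state is the remaining choice, and it leads to a barrier in free energy (harmonic, 1 M) above the separated molecules at ωB97M-V/def2-TZVP//B3LYP-D3(BJ)/def2-SVP in the gas phase that comes to 32.0 kcal/mol. With both choices made, the step has a barrier in free energy (low modes after Grimme, 1 M) above the separated molecules at ωB97M-V/def2-TZVP//B3LYP-D3(BJ)/def2-SVP in the gas phase that comes to 32.7 kcal/mol.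

The level of theory is a separate matter, and the structures can stay as they are. Keeping the structures of the saddle point and of the minima on both sides as B3LYP-D3(BJ)/def2-SVP gave them, the barrier in electronic energy above the separated molecules in the gas phase is 13.0 kcal/mol at B3LYP-D3(BJ)/def2-SVP, 15.4 kcal/mol at M06-2X/6-31G(d), 18.5 kcal/mol at M06-2X/def2-TZVP, 20.3 kcal/mol at ωB97X-D/def2-TZVP and 19.4 kcal/mol at ωB97M-V/def2-TZVP. Seen from the level of the geometry, set against B3LYP-D3(BJ)/def2-SVP, M06-2X/6-31G(d)//B3LYP-D3(BJ)/def2-SVP raises the barrier, counted from the separated molecules, by 2.4 kcal/mol, both in electronic energy in the gas phase. Then, set against B3LYP-D3(BJ)/def2-SVP, M06-2X/def2-TZVP//B3LYP-D3(BJ)/def2-SVP raises the barrier, counted from the separated molecules, by 5.5 kcal/mol, both in electronic energy in the gas phase. Finally, set against B3LYP-D3(BJ)/def2-SVP, ωB97X-D/def2-TZVP//B3LYP-D3(BJ)/def2-SVP raises the barrier, counted from the separated molecules, by 7.3 kcal/mol, both in electronic energy in the gas phase.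

Where the step leads is the last matter. The path ends with a reaction energy of -47.3 kcal/mol in electronic energy between the minima at the two ends of the path at ωB97M-V/def2-TZVP//B3LYP-D3(BJ)/def2-SVP in the gas phase. The geometry's level gives a reaction energy of -43.9 kcal/mol in electronic energy between the minima at the two ends of the path at B3LYP-D3(BJ)/def2-SVP in the gas phase. The separated molecules give a reaction energy of -50.3 kcal/mol in electronic energy between the separate, relaxed molecules of the two sides at ωB97M-V/def2-TZVP//B3LYP-D3(BJ)/def2-SVP in the gas phase. The blind forecast of -38.0 kcal/mol for the reaction energy in electronic energy between the separate, relaxed molecules of the two sides at ωB97M-V/def2-TZVP//B3LYP-D3(BJ)/def2-SVP in the gas phase was 12.3 kcal/mol too high.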